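`C1CC([CH2:3]/[CH:8]=[CH:6]\[CH:5]=[CH:1]/[CH:4]=[CH2:11])C1>>C1CC(/[CH:3]=[CH:8]/[CH:6]=[CH:5]\[CH:1]=[CH:4]/[CH3:11])C1`

`Clc1cccc([CH2:3]/[CH:8]=[CH:6]\[CH:5]=[CH:1]/[CH:4]=[CH2:11])c1>>Clc1cccc(/[CH:3]=[CH:8]/[CH:6]=[CH:5]\[CH:1]=[CH:4]/[CH3:11])c1`

One class holds both reactions shown: taken from left to right as drawn, either one is a [1,7]-sigmatropic hydrogen shift.

The cyclobutyl member and the 3-chlorophenyl member are built on one chain of seven carbon atoms, linked in the sequence C3, C8, C6, C5, C1, C4, C11, and the same bonds change in both. On each left-hand side, C3 is a saturated carbon carrying H3 and the group, and C11 is a terminal methylene carbon. On each right-hand side, C11 is a terminal methyl carbon carrying the former H3, and C3 is a doubly bonded carbon carrying the group. The right-hand side has the new bond H3-C11, and H3-C3 is lost. C3-C8, C6-C5 and C1-C4 rise to double bonds; C8-C6, C5-C1 and C4-C11 drop to single bonds. The one group that is changed is the substituent on C3: a four-membered carbon ring in the cyclobutyl member, and a six-membered benzene ring in the 3-chlorophenyl member, with its chlorine atom meta to the ring carbon bonded to C3. On both sides of both reactions, that group sits directly on C3, an atom whose bonds change, and the chlorine atom lies further off.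

The structures of reactants and products were optimised once, at B3LYP-D3(BJ)/def2-SVP, and both levels use them; neither the kind of energy nor the medium changes: each number is an electronic reaction energy in the gas phase; either member's reaction energy is a difference between the reactant and the product, each at its lowest located minimum: right-hand side less left-hand side; two reaction energies within 1.0 kcal/mol of each other are too close to call; otherwise the more negative one is named as the lower.

At B3LYP/def2-SVP, -4.7 kcal/mol is computed as the reaction energy of the cyclobutyl member, -8.6 kcal/mol as that of the 3-chlorophenyl member; the 3-chlorophenyl member's reaction energy is the lower of the two, by 3.9 kcal/mol.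

Taken at B3LYP-D3(BJ)/def2-SVP, the reaction energy is -3.4 kcal/mol in the cyclobutyl member's case and -7.6 kcal/mol in the 3-chlorophenyl member's: a difference of 4.2 kcal/mol, and the 3-chlorophenyl member lies lower.

The difference, the 3-chlorophenyl member's reaction energy less the cyclobutyl member's, is itself a reaction energy: that of a formal exchange, the 3-chlorophenyl member's reaction run forwards and the cyclobutyl member's run backwards.

As the level changes, the cyclobutyl member's reaction energy shifts by +1.3 kcal/mol, the 3-chlorophenyl member's by +1.0 kcal/mol; the difference between the two changes by 0.3 kcal/mol, from -3.9 kcal/mol to -4.2 kcal/mol.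

The count for this class covers 164 pairs built from 66 reactions: one reaction energy shifts by 1.1 kcal/mol and a pair's difference by 0.3 kcal/mol (median sizes); in eight pairs out of ten the difference changes by 0.7 kcal/mol at most; ranking is possible at B3LYP/def2-SVP for 92 pairs: at B3LYP-D3(BJ)/def2-SVP the ranking comes out the same in 82, opposite in none, too close to call in 10; that count includes this pair.

Given a further pair from this class, no correction is applied: the difference at B3LYP/def2-SVP is taken over at B3LYP-D3(BJ)/def2-SVP, and eight times out of ten that misses by 0.7 kcal/mol or less; the lower member stays the lower in 82 of 92 pairs that can be ranked; the 0.3 kcal/mol of a difference compares with 1.1 kcal/mol for a reaction energy on its own: at least double; whether either level is right in itself, these counts do not say.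

The rule, applied to this pair, misses by 0.3 kcal/mol, within the 0.7 kcal/mol allowed; and the 3-chlorophenyl member keeps the lower reaction energy from B3LYP/def2-SVP to B3LYP-D3(BJ)/def2-SVP.

How often such an estimate holds was counted on some computed cases of the class; for further cases it may hold less often.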